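The reactant side holds one open chain: a ketimine carbon bearing a methyl group, two methylene groups, then a quaternary carbon with two methyl groups and a primary amino group.

`[H]/[N:5]=[C:6](\C)C[CH2:1][C:7](C)(C)[NH2:9]>>C[C:7](C)=[NH:9].C[C:6]1([NH2:5])C[CH2:1]1`

On the product side stand an imine of three carbons and a three-membered carbon ring that carries a methyl group and an amino group on one ring carbon. Two bonds form, C1-C6 and N5-H9, and two bonds break, C7-C1 and N9-H9. The reacting atoms form a ring of six atoms at the transition state. In the calculation, the product end of the path is one complex in which the product molecules lie side by side.

In e, and in the order reactant end of the path, transition state, product end, the named atoms bear these IAO charges, at B3LYP-D3(BJ)/def2-SVP: C1 -0.25, -0.51, -0.30; C7 0.16, 0.21, 0.21; N9 -0.56, -0.54, -0.43; H9 0.24, 0.27, 0.24; N5 -0.44, -0.39, -0.56; C6 0.20, 0.24, 0.14.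

C1 is the methylene carbon next to the quaternary carbon; it leaves that carbon and becomes a member of the three-membered ring. For this atom, at the transition state C1 is more negative than at the reactant end of the path, by 0.26 e, and than at the product end, by 0.21 e.

The six named atoms are the two nitrogens, the hydrogen H9 that passes between them, the two carbons bonded to those nitrogens, and the methylene carbon. Across this set, signs left aside, there is more charge on the named atoms at the transition state than at the reactant end of the path or at the product end.

The Wiberg bond orders (IAO basis, at B3LYP-D3(BJ)/def2-SVP) of the bonds that change, at the same three places in the same order: C1-C6 0.01, 0.26, 0.94; N5-H9 0.03, 0.70, 0.87; C7-C1 0.96, 0.26, 0.00; N9-H9 0.90, 0.20, 0.05; C7-N9 1.01, 1.63, 1.92; C6-N5 1.91, 1.51, 1.03.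

N9-H9 is a bond of the amino group on the quaternary carbon, and C1-C6 is the bond that closes the three-membered ring at the former imine carbon. In the computed orders, of the bonds that form or break, N9-H9, which breaks, has come furthest at the transition state, 83% of its change in bond order, and C1-C6, which forms, least, 27%.

Over the bonds that form or break (C1-C6, N5-H9, C7-C1 and N9-H9), and not over those that only change their order, the synchronicity at the transition state comes to 0.80; at 1 all of them would have gone through the same share of their change in bond order.

The methylene carbon described above and the ring-closing bond meet in the drawing: the bond least far along, C1-C6, ends at C1.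

From the open chain with its amino group and its imine group to the transition state, the calculation gives a 73.3 kcal/mol barrier in electronic energy above the minimum at the reactant end of the path at ωB97M-V/def2-TZVP//B3LYP-D3(BJ)/def2-SVP in the gas phase.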